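Before trusting any number, look at what is drawn: `COc1cc[c:6](=[O:4])[nH:2]n1.[OH2:1]>>COc1cc[c:6]([OH:4])[n:2]n1.[OH2:1]`. In `COc1cc[c:6](=[O:4])[nH:2]n1` a six-membered ring holds two adjacent nitrogen atoms. N2 carries H2 and is bonded to C6, and C6 carries O4 by a drawn double bond. The methoxy group sits on the ring carbon bonded to the other ring nitrogen, away from the reacting atoms. The partner `[OH2:1]` brings O1 and H1.

What has to change? H2-N2 breaks and H2-O1 forms. O1-H1 breaks and O4-H1 forms. C6-O4 drops to a single bond, and C6 ends up carrying a hydroxyl group in `COc1ccc(O)nn1`, while the partner leaves as `O`.

As drawn, from left to right, this step is a tautomerisation by a 1,3-proton shift over one relay molecule.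

The drawing leaves the real questions open. How high does the saddle point stand? Counted from where, in which energy, and by which method? Any answer needs its convention stated: the level is ωB97M-V/def2-TZVP//B3LYP-D3(BJ)/ma-def2-SVP (with p functions on hydrogen) in a conductor-like polarizable continuum model of water and the energies are given in electronic energy, unless something else is named; a barrier is counted from the separated molecules; the geometries were optimised in that medium too.

With that settled, the height of the saddle point can be asked for, and the calculation returns a barrier of 13.8 kcal/mol at ωB97M-V/def2-TZVP//B3LYP-D3(BJ)/ma-def2-SVP (with p functions on hydrogen) in a conductor-like polarizable continuum model of water, in electronic energy, above the separated molecules.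

A sceptic asks next what that figure owes to the method. What do other levels give for the very same structures? Keeping the structures of the saddle point and of the minima on both sides as B3LYP-D3(BJ)/ma-def2-SVP (with p functions on hydrogen) gave them, the barrier in electronic energy above the separated molecules in a conductor-like polarizable continuum model of water is 12.5 kcal/mol at B3LYP-D3(BJ)/ma-def2-SVP (with p functions on hydrogen), 12.8 kcal/mol at B3LYP-D3(BJ)/def2-TZVP, 12.3 kcal/mol at M06-2X/def2-TZVP and 13.8 kcal/mol at ωB97M-V/def2-TZVP.

And what does the surrounding medium contribute to the climb? Going from the gas phase to a conductor-like polarizable continuum model of dichloromethane at B3LYP-D3(BJ)/ma-def2-SVP (with p functions on hydrogen), both on the geometries optimised in a conductor-like polarizable continuum model of water, in electronic energy, raises the barrier, counted from the separated molecules, by 6.5 kcal/mol. Going from the gas phase to a conductor-like polarizable continuum model of acetonitrile at B3LYP-D3(BJ)/ma-def2-SVP (with p functions on hydrogen), both on the geometries optimised in a conductor-like polarizable continuum model of water, in electronic energy, raises the barrier, counted from the separated molecules, by 7.2 kcal/mol. Going from the gas phase to a conductor-like polarizable continuum model of water at B3LYP-D3(BJ)/ma-def2-SVP (with p functions on hydrogen), both on the geometries optimised in a conductor-like polarizable continuum model of water, in electronic energy, raises the barrier, counted from the separated molecules, by 7.4 kcal/mol.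

One question remains: where does the step lead once the saddle point is passed?

The step carries an 8.0 kcal/mol reaction energy at B3LYP-D3(BJ)/ma-def2-SVP (with p functions on hydrogen) in a conductor-like polarizable continuum model of water, in electronic energy, between the minima at the two ends of the path.

The path ends on a 6.2 kcal/mol reaction energy at ωB97M-V/def2-TZVP//B3LYP-D3(BJ)/ma-def2-SVP (with p functions on hydrogen) in a conductor-like polarizable continuum model of water, in electronic energy, between the minima at the two ends of the path.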